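The azide `CC[N:5]=[N+:8]=[N-:2]` carries an ethyl group on N5, and its chain runs from N5 through the central N8 to the terminal N2. The alkene `[CH2:7]=[C:4](C)CC` has a methyl and an ethyl group on C4, while C7 is a bare methylene end.

Which bonds must change to reach `CC[N:5]1[N:8]=[N:2][CH2:7][C@@:4]1(C)CC`? N5-C4 forms and N2-C7 forms, so a ring closes. As drawn, C4-C7 drops to a single bond, and N5-N8 drops to a single bond as well. In the labelled form the step is `CC[N:5]=[N+:8]=[N-:2].CC[C:4](C)=[CH2:7]>>CC[N:5]1[N:8]=[N:2][CH2:7][C@@:4]1(C)CC`. At the transition state the reacting atoms form a ring of five atoms. C4 ends up bonded to N5, C7, the methyl group and the ethyl group.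

How high is the saddle point, and from where is the height counted? A convention has to be fixed before any value is quoted: the level is ωB97M-V/def2-TZVP//B3LYP-D3(BJ)/def2-SVP in the gas phase and the energies are given in electronic energy, unless something else is named; a barrier is counted from the separated molecules.

In that convention the calculation finds a barrier of 20.9 kcal/mol in electronic energy above the separated molecules at ωB97M-V/def2-TZVP//B3LYP-D3(BJ)/def2-SVP in the gas phase.

What does the vibrational ground state do to this value? As for the zero-point term, going from electronic energy to electronic energy with zero-point energy at B3LYP-D3(BJ)/def2-SVP in the gas phase moves the barrier, counted from the separated molecules, by 0.9 kcal/mol, which counts as about the same. The same saddle point then stands at a barrier of 21.8 kcal/mol in electronic energy with zero-point energy above the separated molecules at ωB97M-V/def2-TZVP//B3LYP-D3(BJ)/def2-SVP in the gas phase.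

And the thermal terms that lead to an enthalpy? Here going from electronic energy to enthalpy at B3LYP-D3(BJ)/def2-SVP in the gas phase moves the barrier, counted from the separated molecules, by 0.4 kcal/mol, which counts as about the same. The computed value is a barrier of 21.3 kcal/mol in enthalpy above the separated molecules at ωB97M-V/def2-TZVP//B3LYP-D3(BJ)/def2-SVP in the gas phase.

What happens on the way to a free energy, where two molecules become one saddle point? In the harmonic treatment, going from electronic energy to free energy (harmonic, 1 atm) at B3LYP-D3(BJ)/def2-SVP in the gas phase raises the barrier, counted from the separated molecules, by 13.6 kcal/mol. Quoted in this way, the step has a barrier of 34.5 kcal/mol in free energy (harmonic, 1 atm) above the separated molecules at ωB97M-V/def2-TZVP//B3LYP-D3(BJ)/def2-SVP in the gas phase.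

How much hangs on the way the softest vibrations are handled? With the other treatment of these modes, going from electronic energy to free energy (low modes after Grimme, 1 atm) at B3LYP-D3(BJ)/def2-SVP in the gas phase raises the barrier, counted from the separated molecules, by 14.0 kcal/mol. The result is a barrier of 34.9 kcal/mol in free energy (low modes after Grimme, 1 atm) above the separated molecules at ωB97M-V/def2-TZVP//B3LYP-D3(BJ)/def2-SVP in the gas phase.

One choice is left, the standard state. For a free energy of dissolved species the standard state is a fixed reference concentration of one mole per litre for every species, in place of the reference pressure used for a gas.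

Which value belongs to that reference concentration? For the harmonic treatment, going from electronic energy to free energy (harmonic, 1 M) at B3LYP-D3(BJ)/def2-SVP in the gas phase raises the barrier, counted from the separated molecules, by 11.7 kcal/mol. This corresponds to a barrier of 32.6 kcal/mol in free energy (harmonic, 1 M) above the separated molecules at ωB97M-V/def2-TZVP//B3LYP-D3(BJ)/def2-SVP in the gas phase. For the treatment after Grimme, going from electronic energy to free energy (low modes after Grimme, 1 M) at B3LYP-D3(BJ)/def2-SVP in the gas phase raises the barrier, counted from the separated molecules, by 12.1 kcal/mol. The last way to quote this one saddle point is a barrier of 33.0 kcal/mol in free energy (low modes after Grimme, 1 M) above the separated molecules at ωB97M-V/def2-TZVP//B3LYP-D3(BJ)/def2-SVP in the gas phase.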